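Both reactants hold the same four-membered ring of one nitrogen and three carbons, and in both a carbonyl carbon is bound to that nitrogen. The propyl member runs as `CCCC(=O)[N:8]1[CH:3]=[CH:9][CH2:6]1>>CCCC(=O)/[N:8]=[CH:3]/[CH:9]=[CH2:6]`, and the 3-chlorophenyl member runs as `O=C(c1cccc(Cl)c1)[N:8]1[CH:3]=[CH:9][CH2:6]1>>O=C(c1cccc(Cl)c1)/[N:8]=[CH:3]/[CH:9]=[CH2:6]`. In each, N8-C6 breaks, N8-C3 rises to a double bond, C9-C6 rises to a double bond and C3-C9 drops to a single bond. The ring becomes an open chain, with C6 as its methylene end. The carbonyl group is drawn alike on both sides of each reaction.

What differs between the two? One group does: a propyl chain in one reactant, a 3-chlorophenyl ring in the other. It stands on the carbonyl carbon. That carbon is bound to N8, the atom that gives up its bond to C6. The group itself therefore sits on no reacting atom and next to none. Does a change at this distance reach the barrier? Does it reach the breaking bond at the saddle point? Does it reach the point where the step ends?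

The barrier comes first. What follows is electronic energy at ωB97M-V/def2-TZVP on geometries from B3LYP-D3(BJ)/def2-SVP in the gas phase, with each barrier counted from the reactant at its lowest located minimum, wherever nothing else is named. For the pair, from the 3-chlorophenyl member to the propyl member the barrier in electronic energy above the reactant at its lowest located minimum at ωB97M-V/def2-TZVP//B3LYP-D3(BJ)/def2-SVP in the gas phase goes up by 1.6 kcal/mol, from 36.0 kcal/mol to 37.6 kcal/mol.

At the saddle point, the bond to ask about is N8-C6, the one bond drawn as breaking. Bond orders are Wiberg bond orders in the IAO basis, at B3LYP-D3(BJ)/def2-SVP. How long is N8-C6 in each member, and how far has its bond order moved? The two members are about the same in the N8-C6 distance and the share of its change in bond order that N8-C6 has made, all at the transition state.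

Where on the path does each saddle point stand? The transition state is central in both members.

Where does each step end, measured from its own ring? For the two open chains, the reaction energy in electronic energy between the reactant and the product, each at its lowest located minimum at ωB97M-V/def2-TZVP//B3LYP-D3(BJ)/def2-SVP in the gas phase for the propyl member, -12.3 kcal/mol, is higher than that for the 3-chlorophenyl member, -13.8 kcal/mol.

One more reading of the barrier remains, from the energies that belong to the geometries themselves. The barrier in electronic energy above the reactant at its lowest located minimum at B3LYP-D3(BJ)/def2-SVP in the gas phase for the 3-chlorophenyl member, 34.4 kcal/mol, is lower than that for the propyl member, 36.6 kcal/mol.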